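`O=S(=O)(/C=C/c1ccc2no[n+]([O-])c2c1)c1cc[c:4]([I:1])cc1.[Cu:3]<-1([N:2]2C(=O)CCC2)<-[n]2c(-c3cccc[n]31)cccc2`

We start with the groups beside Cu3, and for that we put the whole step on the board: `O=S(=O)(/C=C/c1ccc2no[n+]([O-])c2c1)c1cc[c:4]([I:1])cc1.[Cu:3]<-1([N:2]2C(=O)CCC2)<-[n]2c(-c3cccc[n]31)cccc2>>[Cu:3]<-1(<-[n]2c(cccc2)-c2cccc[n]21)([N:2]1CCCC1=O)([I:1])[c:4]1ccc(S(=O)(/C=C/c2ccc3no[n+](c3c2)[O-])=O)cc1`. At the start Cu3 holds bipyridine and a deprotonated pyrrolidinone. How do we read the links from these ligands to Cu3? An arrow in the drawing is a bond whose two electrons come from the ligand. N2 is the ring nitrogen of the lactam, with a carbonyl carbon as its neighbour, and each pyridine ring of the bipyridine lends its own nitrogen. On the other partner, C4 belongs to a benzene ring and carries I1. That same ring holds a sulfonyl group, which leads through an alkene to a benzofuroxan ring system. The energies and structures come from OrbMol v2, a neural network potential. Now we mark the atoms that move. As drawn, Cu3-C4 and Cu3-I1 form, and C4-I1 breaks. As drawn, the step is an oxidative addition of an aryl halide to a neutral copper complex.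

Three questions stay open on the board. Do we begin with separate molecules? The two drawn molecules form a single complex at the start. Does the aryl iodide begin on the metal? The aryl halide is not yet bound to Cu3 at the start, and its approach is part of the climb. And how do we treat the electrons on copper? All three points were computed with paired spins, as a singlet.

Now we walk along the breaking link. C4-I1 passes from 2.09 Å in the first minimum to 2.41 Å at the saddle and to 2.99 Å in the second minimum. Next we turn to the new links on Cu3. Cu3-C4 is 2.03 Å in the transition structure and 1.90 Å in the second minimum. At the saddle point Cu3-I1 is 2.53 Å, in the second minimum 2.48 Å. We then check the lactam nitrogen. At the saddle point Cu3-N2 is 1.97 Å, in the second minimum 1.91 Å. Last come the angles at the metal. At the transition state the angle C4-Cu3-I1 is 63°, in the second minimum 85°. The angle N2-Cu3-C4 runs from 94° in the transition structure to 85° in the second minimum.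

We turn to the energies. OrbMol v2 aims to copy ωB97M-V/def2-TZVPD; a small network trained at that level on similar steps corrected the electronic energies. The electronic energies hold no zero-point energy. Energies are gas-phase electronic energy, measured from the starting minimum. From that zero we climb a 20.6 kcal/mol barrier. A single conformer and arrangement of the partners was followed, and a lower one may exist. The second minimum sits 16.7 kcal/mol above the first. From the top of the climb we also read a barrier that comes to 3.9 kcal/mol for the way back. We draw a box around this stretch of the board. The other steps of the cycle were not calculated. One nitrogen of the chelating ligand is held only loosely by copper once this step has ended.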